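Question: for the step `COC/[C:9](C)=[S+:1]/[O-:4].COC(=O)[CH:2]=[CH2:6]>>COC[C@@:9]1(C)[S:1][O:4][C@H:2](C(=O)OC)[CH2:6]1`, how high is the barrier, and by how much does that number differ from level to level on one set of geometries?

Two bonds have to be made, C9-C6 and O4-C2. What has to give way lies in the two drawn double bonds: C9-S1 drops to a single bond, and C6-C2 drops to a single bond. C9 carries a methyl group and a methoxymethyl group, C2 carries the ester group, and C6 is a methylene end. S1 bears the formal positive charge and O4 the formal negative charge in the reactant, and the drawn product has no formal charges. The new ring of the product holds five atoms: C9, S1, O4, C2 and C6. The step drawn here, read from left to right, is a 1,3-dipolar cycloaddition of a sulfine (a thiocarbonyl oxide) to an alkene.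

The saddle point and the minima on both sides were optimised at B3LYP-D3(BJ)/def2-SVP, and every other level here is a single point on those geometries. At the saddle point the reacting atoms form a ring of five atoms, in the exo form and with the ester carbonyl group s-cis to the reacting C6-C2 double bond. Two things are open. How high does that saddle point lie above the separated molecules? How far apart do the levels put it? For what comes next, energies are given in electronic energy at B3LYP-D3(BJ)/def2-SVP in the gas phase, unless something else is named, and a barrier is counted from the separated molecules.

The shifts come ahead of the barriers themselves. Set against B3LYP-D3(BJ)/def2-SVP, M06-2X/6-311+G(d,p)//B3LYP-D3(BJ)/def2-SVP raises the barrier, counted from the separated molecules, by 6.1 kcal/mol, both in electronic energy in the gas phase. For the second single-point level, set against B3LYP-D3(BJ)/def2-SVP, PBE0-D3(BJ)/def2-TZVP//B3LYP-D3(BJ)/def2-SVP raises the barrier, counted from the separated molecules, by 8.4 kcal/mol, both in electronic energy in the gas phase. As for the height of the saddle point itself, the barrier in electronic energy above the separated molecules in the gas phase, always with the saddle point and the minima on both sides as optimised at B3LYP-D3(BJ)/def2-SVP, comes to 9.0 kcal/mol at B3LYP-D3(BJ)/def2-SVP, 15.1 kcal/mol at M06-2X/6-311+G(d,p) and 17.4 kcal/mol at PBE0-D3(BJ)/def2-TZVP.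

The two sides of the step remain to be compared, and the reaction energy is the question there. The calculation assigns the step a -37.0 kcal/mol reaction energy in electronic energy between the separate, relaxed molecules of the two sides at B3LYP-D3(BJ)/def2-SVP in the gas phase. Next comes a -40.3 kcal/mol reaction energy in electronic energy between the separate, relaxed molecules of the two sides at M06-2X/6-311+G(d,p)//B3LYP-D3(BJ)/def2-SVP in the gas phase. The remaining single point yields a -28.1 kcal/mol reaction energy in electronic energy between the separate, relaxed molecules of the two sides at PBE0-D3(BJ)/def2-TZVP//B3LYP-D3(BJ)/def2-SVP in the gas phase. Outside that comparison, ωB97M-V/def2-TZVP, which benchmarks usually find more accurate, gives this step a barrier of 21.1 kcal/mol and a reaction energy of -29.8 kcal/mol on the same geometries.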